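`[Cu:2]<-1(<-[CH:5](CO/N=C(\C#N)C(NC2=NOC(C)(C2)C)=O)=[CH2:1]1)(<-[P:4](C(C)C)(C(C)C)C(C)C)[B:3]1OC(C(C)(C)O1)(C)C`

Both sides of this step keep P4 on Cu2, the pinacol ring on B3 and the side chain on C5, an oxime ether bearing a nitrile and an amide that leads to a dihydroisoxazole ring. Here is the step you asked about: `[Cu:2]<-1(<-[CH:5](CO/N=C(\C#N)C(NC2=NOC(C)(C2)C)=O)=[CH2:1]1)(<-[P:4](C(C)C)(C(C)C)C(C)C)[B:3]1OC(C(C)(C)O1)(C)C>>[Cu:2]([C@H:5](CO/N=C(\C#N)C(=O)NC1=NOC(C1)(C)C)[CH2:1][B:3]1OC(C)(C(C)(O1)C)C)<-[P:4](C(C)C)(C(C)C)C(C)C`. The ligands of Cu2 at the start include triisopropylphosphine. Beside that ligand, Cu2 holds B3 and the side-on alkene C5-C1. The change drawn is an insertion of an alkene into a copper-boron bond that leaves copper on the inner carbon. As the drawing has it, C1-B3 forms, and Cu2-B3 and Cu2-C1 break. At the end, Cu2 holds only P4 and C5, and C1 is a methylene on B3. Only this one step of the cycle was calculated. The direction of addition was set by the drawing and not chosen by the calculation, and the direction that puts Cu2 on C1 is not covered here. No other reactive group of the molecule was examined. Behind energies and geometries stands a neural network potential named OrbMol v2; OrbMol v2 aims to copy ωB97M-V/def2-TZVPD, and a small network trained at this level on similar steps corrected both geometries and energies. All three points were computed as singlets.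

The forecaster was given the structures, the type of step, the method and a remark on the start, but no number. The forecaster reasoned that as the alkene slipped, C1, the unhindered terminal end, would attack the p orbital of B3, an orbital only partly filled by the ring oxygens, while copper stayed on C5. It judged that the electron-withdrawing oxygen on the neighbouring methylene would stabilise the developing bond between carbon and copper, and that polarity and steric preference pulled the same way, which pointed to an easy step. It reasoned further that the strongly donating boryl loosened its own bond to copper (a mistake, as a strong donor loosens a bond trans to it, not its own) and already sat near the alkene carbon, so little reorganisation was needed. It expected the phosphine to bend away from the closing ring and stay on copper, tightening a little as the alkene's hold was lost, and it treated the remote oxime and heterocycle as spectators. It expected an early to middling saddle, with the copper-boron bond stretched only a little and the boron-carbon bond still long. It reasoned that a strong sigma bond between boron and carbon, replacing the alkene pi bond, would make the step clearly downhill toward a linear alkyl copper, despite some lost stabilisation at the metal.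

How far up does the step go? Energies are gas-phase electronic energy, counted from the starting minimum. The path passes through a saddle point 6.8 kcal/mol above the start. A single initial conformer underlies the barrier. The guess for the barrier, 10.0 kcal/mol, ended up 3.2 kcal/mol too high. And where does it end? The second minimum sits 23.6 kcal/mol below the first. For end minus start the guess was -24.0 kcal/mol, 0.4 kcal/mol too low.

What happens to the bond between copper and boron on the way? In the reactant form Cu2-B3 is 2.03 Å, at the transition state 2.06 Å. On Cu2-B3 at the transition state the forecaster offered 2.17 Å, which is 0.11 Å too long. When does copper let go of C1? In the reactant form Cu2-C1 is 2.02 Å, at the saddle point 1.99 Å, in the product form 3.07 Å. And the alkene itself? At the saddle point C5-C1 reads 1.48 Å; it is 1.39 Å in the reactant form and 1.56 Å in the product form. What of the carbon that keeps its copper? In the reactant form Cu2-C5 is 2.10 Å, at the saddle point 2.03 Å, in the product form 1.98 Å. Cu2-P4 is 2.20 Å at the saddle point, against 2.27 Å in the reactant form and 2.24 Å in the product form. No length is given for C1-B3 at the saddle point, where the method is less sure. In the product form C1-B3 reads 1.56 Å.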